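`N#C[C:4]1=[C:1](c2ccccc2F)[C@H:6]2O[C@@H:9]1[CH:8]=[CH:3]2>>N#C[c:4]1[c:1](-c2ccccc2F)[cH:6]o[cH:9]1.[CH:3]#[CH:8]`

`N#C[C:4]1=[C:1](C(F)(F)F)[C@@H:6]2O[C@H:9]1[CH:8]=[CH:3]2>>N#C[c:4]1[c:1](C(F)(F)F)[cH:6]o[cH:9]1.[CH:3]#[CH:8]`

The two reactions shown share their class: either one, taken from left to right as drawn, is a retro-Diels-Alder loss of an alkyne from a 7-oxanorbornadiene to a furan.

Reading these two as a bench chemist, I start with what they share. Each left-hand side is one bicyclic molecule: the ring oxygen bridges C6 and C9, C1 and C4 are joined by a double bond, C3 and C8 are joined by another, and a cyano group sits on C4. Each right-hand side is two separate molecules, a furan and acetylene. The furan has five ring atoms, four carbons and one oxygen. The acetylene is made up of C3 and C8.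

The bond changes are identical in the two members. C6-C3 breaks. C9-C8 breaks. C8-C3, a double bond on the left, is a triple bond on the right. Drawing the furan with localised double bonds, C6-C1 rises to a double bond, C4-C9 rises to a double bond, and C1-C4 drops to a single bond.

The one group that changes is the substituent on C1: the 2-fluorophenyl member carries a 2-fluorophenyl group there, and the trifluoromethyl member carries a trifluoromethyl group. On the left-hand side, that group sits on C1, an atom whose bonds change, and C1 is next to C6, which loses its bond to C3. On the right-hand side, the group is on C1 of the furan, between C6 and C4, and the acetylene carries no part of it.

The level B3LYP-D3(BJ)/def2-SVP and electronic energy are common to the four reaction energies; lower means further towards the negative; at 1.0 kcal/mol or less apart, two reaction energies are too close to call; right-hand side less left-hand side, taken between the separate, relaxed molecules of the two sides: that is either member's reaction energy; in the solvent model no structure is relaxed again: reactants and products stand as optimised in the gas phase.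

In the gas phase, 19.4 kcal/mol is computed as the reaction energy of the 2-fluorophenyl member, 16.1 kcal/mol as that of the trifluoromethyl member: the trifluoromethyl member is lower in reaction energy by 3.3 kcal/mol.

In a conductor-like polarizable continuum model of acetonitrile the reaction energy of the 2-fluorophenyl member is 18.2 kcal/mol and that of the trifluoromethyl member 14.0 kcal/mol, so that the trifluoromethyl member lies 4.2 kcal/mol lower.

Run the trifluoromethyl member's reaction forwards and the 2-fluorophenyl member's backwards, on paper: the energy of that exchange is the trifluoromethyl member's reaction energy less the 2-fluorophenyl member's.

The step from the gas phase to the conductor-like model of acetonitrile changes the reaction energy of the 2-fluorophenyl member by -1.2 kcal/mol and that of the trifluoromethyl member by -2.1 kcal/mol; the difference reads -3.3 kcal/mol in the gas phase and -4.2 kcal/mol in the conductor-like model of acetonitrile and so changes by 0.9 kcal/mol.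

For this class the count runs over 202 pairs, which draw on 157 reactions: one reaction energy shifts by 1.0 kcal/mol and a pair's difference by 0.4 kcal/mol (median sizes); in eight pairs out of ten the difference changes by 0.8 kcal/mol at most; of 108 pairs with a lower member in the gas phase, that member is still the lower in the conductor-like model of acetonitrile in 99, the other one in none, and the call is too close in 9; this pair is part of that count.

If a further pair from the class is to be judged, carry the difference in the gas phase over unchanged; eight times out of ten the difference in the conductor-like model of acetonitrile lies within 0.8 kcal/mol of that; the ranking is kept in 99 of 108 ranked pairs; for a single reaction energy the median shift is 1.0 kcal/mol, two times the difference's 0.4 kcal/mol or more; the 0.8 kcal/mol reflects how the differences scatter, not how accurate the continuum model is.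

The rule, applied to this pair, misses by 0.9 kcal/mol, outside the 0.8 kcal/mol allowed; and the trifluoromethyl member keeps the lower reaction energy from the gas phase to the conductor-like model of acetonitrile.

How often such an estimate holds was counted on some computed cases of the class; for further cases it may hold less often.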